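`C=C/[CH:9]=[N+:6](/C)[O-:4].C[C:1](C=O)=[CH2:3]>>C=C[C@H:9]1[N:6](C)[O:4][CH2:3][C@@:1]1(C)C=O`

`CC/[CH:9]=[N+:6](/C)[O-:4].C[C:1](C=O)=[CH2:3]>>CC[C@H:9]1[N:6](C)[O:4][CH2:3][C@@:1]1(C)C=O`

The two reactions drawn here belong to one class: read from left to right, each is a 1,3-dipolar cycloaddition of a nitrone to an alkene.

Same in both: the alkene partner and the reacting core of the nitrone. The alkene has C1 double-bonded to C3; C1 carries a methyl group and a formyl group, and C3 is a methylene end. The nitrone, in the vinyl member and in the ethyl member alike, has C9 double-bonded to N6, with a methyl group and O4 on N6, a formal plus on N6 and a formal minus on O4. Two bonds to keep track of: C9-C1 forms and O4-C3 forms. C9-N6 drops to a single bond, and C1-C3 drops to a single bond.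

The one change is the group on C9. The vinyl member has a vinyl group there, the ethyl member an ethyl group. It sits directly on a reacting atom, one end of the new C9-C1 bond. The double bond of the vinyl group is drawn unchanged in the product. Each product is a neutral five-membered ring running O4, N6, C9, C1, C3, with the methyl group on N6, the methyl and formyl groups on C1, and the vinyl or ethyl group on C9. C9 and C1 are stereocentres as drawn.

The numbers compared are electronic energies in the gas phase; the energies at both levels rest on the geometries optimised at B3LYP-D3(BJ)/def2-SVP; two barriers that lie 1.0 kcal/mol or less apart count as too close to call; a barrier means, for both members, the height above the separated molecules. Each member's transition state is the exo one; the endo paths are not compared here.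

At B3LYP/def2-SVP one finds a barrier of 20.4 kcal/mol for the vinyl member and of 18.6 kcal/mol for the ethyl member; the ethyl member's is the lower by 1.8 kcal/mol.

At B3LYP-D3(BJ)/def2-SVP, the vinyl member has a barrier of 10.7 kcal/mol and the ethyl member one of 9.0 kcal/mol; the ethyl member's is the lower by 1.7 kcal/mol.

The change from B3LYP/def2-SVP to B3LYP-D3(BJ)/def2-SVP moves the vinyl member's barrier by -9.7 kcal/mol and the ethyl member's by -9.6 kcal/mol; the gap between the two, counted as the ethyl member's barrier less the vinyl member's, changes from -1.8 kcal/mol to -1.7 kcal/mol, by 0.1 kcal/mol.

Over 348 counted pairs, made of 443 reactions of this class, 8.8 kcal/mol is the median size of a barrier's move and 0.5 kcal/mol that of a gap's; eight of ten gaps move by 0.9 kcal/mol or less; the order that is called at B3LYP/def2-SVP, in 245 pairs, stands at B3LYP-D3(BJ)/def2-SVP in 228, is turned round in none and is too close to call in 17; this pair is among those counted.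

As for a further pair of this class, the gap at B3LYP-D3(BJ)/def2-SVP is usually found within 0.9 kcal/mol of the gap at B3LYP/def2-SVP; the barriers themselves move at least twice as far: 8.8 kcal/mol in the median against 0.5 kcal/mol; how true either level is lies outside these numbers.

The gap of this pair moves by 0.1 kcal/mol, which lies within the 0.9 kcal/mol that covers eight cases of ten; the pair's order holds: the ethyl member has the lower barrier at B3LYP/def2-SVP and at B3LYP-D3(BJ)/def2-SVP.

How often such an estimate holds was counted on some computed cases of the class; for further cases it may hold less often.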